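Which bonds have to be made and broken in `C[C:1]#[N+:7][O-:4].O=[N+]([O-])c1ccc([C:2](c2ccccc2)=[S:9])cc1>>C[C:1]1=[N:7][O:4][C@@:2](c2ccccc2)(c2ccc([N+](=O)[O-])cc2)[S:9]1`?

Two bonds have to be made, C1-S9 and O4-C2. As drawn, no atom leaves its partner and no bond breaks outright; S9-C2 drops to a single bond.

As drawn, from left to right, this step is a 1,3-dipolar cycloaddition of a nitrile oxide to a thiocarbonyl group.

Take the drawing from left to right, one molecule at a time. The nitrile oxide is a chain of three heavy atoms, C1, N7 and O4, with a methyl group on C1. C1-N7 is a triple bond there. N7 carries a formal positive charge, and O4, bound to N7 alone, carries a formal negative charge. Its partner is a diaryl thioketone. C2 holds S9 through a double bond, and it also carries a phenyl ring and a para-nitrophenyl ring, whose nitro group stands on the ring atom opposite the one bound to C2.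

On the right stands one neutral molecule built around a five-membered ring of C1, N7, O4, C2 and S9. The ring holds one oxygen, one nitrogen, one sulfur and two carbons. C1-N7 is a double bond in this ring, and the methyl group stays on C1. The formal charges of N7 and O4 are gone. C2 now has four different neighbours, O4, S9 and the two aryl rings, and the product is drawn with one configuration at this centre.

One set of geometries, optimised at B3LYP-D3(BJ)/def2-SVP, serves both levels; reaction energies are differences between the separate, relaxed molecules of the two sides; all energies are electronic energies in the gas phase.

This step's reaction energy is -34.4 kcal/mol at B3LYP-D3(BJ)/def2-SVP and -31.6 kcal/mol at B3LYP-D3(BJ)/def2-TZVP: a shift of +2.8 kcal/mol.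

In this class, with 71 steps counted, the shift has a median of +2.3 kcal/mol, eight of ten from +1.0 kcal/mol to +3.2 kcal/mol; this step, one of those counted, lies inside that span.

With a further step of this class in hand, the class's rule gives that step's reaction energy at B3LYP-D3(BJ)/def2-TZVP as the one at B3LYP-D3(BJ)/def2-SVP plus 2.3 kcal/mol, usually to within 1.3 kcal/mol, as far as that span reaches from the median; what the margin covers is the shift's spread among the counted steps, not the error of either level.

On this step: -34.4 kcal/mol plus 2.3 kcal/mol gives -32.1 kcal/mol; at B3LYP-D3(BJ)/def2-TZVP the calculation gives -31.6 kcal/mol; the two values lie 0.5 kcal/mol apart, inside the margin.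

How often such an estimate holds was counted on some computed cases of the class; for further cases it may hold less often.

With the geometries unchanged, a better level, ωB97M-V/def2-TZVP, gives this step a reaction energy of -43.2 kcal/mol.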